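`[N-:7]=[N+:6]=[O:8].COC(OC)[CH:5]=[C:2](C)C>>COC(OC)[C@H:5]1[O:8][N:6]=[N:7][C:2]1(C)C`

`[N-:7]=[N+:6]=[O:8].C[C:2](C)=[CH:5]C1CCC1>>C[C:2]1(C)[N:7]=[N:6][O:8][C@@H:5]1C1CCC1`

As drawn, from left to right, either reaction is a 1,3-dipolar cycloaddition of nitrous oxide to an alkene.

The single change between the two structures is the group on C5: the dimethoxymethyl member has a carbon there that bears one hydrogen and two methoxy groups, and the cyclobutyl member has a four-membered carbon ring, attached through one of its ring carbons. That group stands directly on C5, an atom that takes on a new bond. The rest of the alkene is the same in both members: C5 carries one hydrogen and is double-bonded to C2, and C2 carries two methyl groups. The partner in both members is nitrous oxide, drawn as a chain of three atoms, with N7 at one end bearing a formal minus charge, N6 in the centre bearing a formal plus charge, and O8 at the other end. Two bonds form: the new bond O8-C5 and the new bond N7-C2. The C5-C2 double bond drops to a single bond, the O8-N6 double bond drops to a single bond, and no bond breaks as drawn. Each product is a five-membered ring of C5, O8, N6, N7 and C2, with a double bond between the two nitrogens. The two methyl groups remain on C2, and the changed group remains on C5, now a ring carbon bonded to the ring oxygen.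

One set of geometries, from B3LYP-D3(BJ)/def2-SVP, serves both kinds of energy, and the harmonic frequencies come from there too; the barriers are told at B3LYP-D3(BJ)/def2-SVP, in the gas phase, all of them; no lower barrier is named where the two lie within 1.0 kcal/mol; the zero of both barriers is the separated molecules; a free energy here means 298.15 K and an ideal gas at 1 atm for every molecule; from two separated molecules a barrier in free energy also counts the free motion that is lost when the two move as one at the saddle point, which the electronic energy leaves out.

In electronic energy the calculation gives 23.2 kcal/mol for the dimethoxymethyl member and 22.5 kcal/mol for the cyclobutyl member: 0.7 kcal/mol apart, and so too close to call.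

For the dimethoxymethyl member the barrier in free energy is 36.7 kcal/mol, for the cyclobutyl member it is 34.8 kcal/mol: the two lie 1.9 kcal/mol apart, and the cyclobutyl member has the lower barrier.

With the change of the kind of energy the dimethoxymethyl member's barrier moves by +13.5 kcal/mol and the cyclobutyl member's by +12.3 kcal/mol: the gap (the cyclobutyl member's barrier less the dimethoxymethyl member's) goes from -0.7 kcal/mol to -1.9 kcal/mol and so moves by 1.2 kcal/mol.

With 107 pairs of 124 reactions of this class counted, a gap moves by 0.3 kcal/mol in the median where a barrier moves by 12.0 kcal/mol (sizes alone), and by 0.7 kcal/mol or less in eight pairs of ten; where the gap is called in electronic energy, in 56 pairs, the order holds in free energy in 50, turns in none and is too close to call in 6; this pair is among those counted.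

With a further pair of the class in view, what the gap is in electronic energy serves as the estimate in free energy, and 0.7 kcal/mol is what eight of ten keep within; a single barrier is another matter: its median move, 12.0 kcal/mol, is at least twice the gap's, 0.3 kcal/mol; these numbers leave aside how near the harmonic treatment comes to the truth.

This pair's own move of the gap, 1.2 kcal/mol, lies beyond the 0.7 kcal/mol of eight in ten; in electronic energy the two are too close to call; in free energy the cyclobutyl member has the lower barrier.

How often such an estimate holds was counted on some computed cases of the class; for further cases it may hold less often.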